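`C[C@:9](c1cccc(C#N)c1)([CH2:3][CH:7]=[CH2:5])[CH:2]=[CH2:4]`

Six atoms, C9, C2, C4, C5, C7 and C3, form the ring of reacting atoms at the saddle point of the step `C[C@:9](c1cccc(C#N)c1)([CH2:3][CH:7]=[CH2:5])[CH:2]=[CH2:4]>>C/[C:9](c1cccc(C#N)c1)=[CH:2]\[CH2:4][CH2:5][CH:7]=[CH2:3]`. At that saddle point the ring has the boat shape: the six atoms lie roughly as in the boat form of cyclohexane, not as in its chair form.

In the reactant, C9 is a quaternary carbon bearing a methyl group, an aryl ring with a meta cyano group, a vinyl unit through C2 and an allyl chain through C3. Reading from left to right, C5-C4 forms and C3-C9 breaks. C7-C3 rises to a double bond and C9-C2 rises to a double bond, while C5-C7 drops to a single bond and C2-C4 drops to a single bond. In the product, C9 is an alkene carbon bearing the methyl group and the aryl ring. As drawn, from left to right, this step is a Cope rearrangement.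

How high does the saddle point lie above the reactant? How far does that number differ from one level to the next? And what energy separates reactant and product?

The saddle point and the minima on both sides were optimised at B3LYP-D3(BJ)/def2-SVP; M06-2X/6-31G(d) and ωB97X-D/6-311+G(d,p) enter as single points on those structures. Here the level is B3LYP-D3(BJ)/def2-SVP in the gas phase, energies are told in electronic energy and a barrier is measured from the reactant at its lowest located minimum, save where something else is named.

The shifts come ahead of the barriers themselves, one level at a time. In electronic energy in the gas phase, the change from B3LYP-D3(BJ)/def2-SVP to M06-2X/6-31G(d)//B3LYP-D3(BJ)/def2-SVP raises the barrier, counted from the reactant at its lowest located minimum, by 7.8 kcal/mol. For the second single-point level, in electronic energy in the gas phase, the change from B3LYP-D3(BJ)/def2-SVP to ωB97X-D/6-311+G(d,p)//B3LYP-D3(BJ)/def2-SVP raises the barrier, counted from the reactant at its lowest located minimum, by 9.4 kcal/mol.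

What, then, are the barriers themselves? On the geometries optimised at B3LYP-D3(BJ)/def2-SVP, the saddle point's and those of the minima on both sides, the barrier in electronic energy above the reactant at its lowest located minimum in the gas phase comes to 35.1 kcal/mol at B3LYP-D3(BJ)/def2-SVP, 42.9 kcal/mol at M06-2X/6-31G(d) and 44.5 kcal/mol at ωB97X-D/6-311+G(d,p).

For the overall step, the calculation finds a reaction energy of -5.9 kcal/mol between the reactant and the product, each at its lowest located minimum, in electronic energy at B3LYP-D3(BJ)/def2-SVP in the gas phase. The single points on those minima come to a reaction energy of -4.6 kcal/mol between the reactant and the product, each at its lowest located minimum, in electronic energy at M06-2X/6-31G(d)//B3LYP-D3(BJ)/def2-SVP in the gas phase and a reaction energy of -4.1 kcal/mol between the reactant and the product, each at its lowest located minimum, in electronic energy at ωB97X-D/6-311+G(d,p)//B3LYP-D3(BJ)/def2-SVP in the gas phase.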